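`C[C:5](=O)[N@H+:6]([O-:2])[CH2:9]C`

Start with the nitrogen N6 in this step, `C[C:5](=O)[N@H+:6]([O-:2])[CH2:9]C>>C[C:5](=O)[NH:6][O:2][CH2:9]C`: as drawn it bears a hydrogen, an acetyl group through C5, an ethyl group through its methylene end C9, and the oxygen O2. The bonds that change in this step: a carbon-oxygen bond forms and a carbon-nitrogen bond breaks; the members of its class, steps that start from one molecule, drawn from a public data set and recomputed here, share this pattern. Membership goes by the changing bonds and by which of them share an atom, not by what else the molecule bears; the largest member has 10 non-hydrogen atoms. What charges can you read off the reactant? N6 carries a formal plus and O2 a formal minus, so the molecule is neutral overall, with the two charges on neighbouring atoms. With four different groups on it, N6 is drawn as a stereocentre. What does O2 bear? Just its bond to N6. And C9? It has a methyl group, two hydrogens and its bond to N6. The acetyl group holds C5 with a methyl group and a carbonyl oxygen. Neither molecule has a ring. Which bonds change, then? C9-N6 breaks and C9-O2 forms. What is new in the product? You now have an ethyl group on O2, which links it to N6. N6 bears three groups, the hydrogen, C5 and O2, and neither N6 nor O2 carries a formal charge. Geometries from B3LYP-D3(BJ)/def2-SVP; on them electronic energies in the gas phase, barriers from the minimum at the reactant end of the path. This step's barrier reads 56.4 kcal/mol at M06-2X/def2-TZVP and 54.5 kcal/mol at ωB97M-V/def2-TZVP, a move by -1.9 kcal/mol. Its class, 145 steps computed alike, has a median of -2.1 kcal/mol for that change, with eight of ten from -3.2 kcal/mol to +0.1 kcal/mol: this step lies inside that span. A median move of -2.1 kcal/mol is less than the scatter around it: the allowance counts for more than the median; the barrier at ωB97M-V/def2-TZVP of a next step computed alike is estimated by its barrier at M06-2X/def2-TZVP with the class's median added, give or take 2.2 kcal/mol: the sum lay that near in eight of ten or more of the steps counted. Taken as it is, this step's barrier at M06-2X/def2-TZVP misses the one at ωB97M-V/def2-TZVP by 1.9 kcal/mol; with the median added it reads 54.3 kcal/mol and misses by 0.2 kcal/mol: within the allowance. This step is one of the 145 steps counted.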